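`C[C:7]([CH3:9])=[C:5](C)[CH-:4][N+:2]#[C:6]C#N>>C[C:7](=[CH2:9])/[C:5](C)=[CH:4]\[N:2]=[CH:6]\C#N`

`CCC[C:6]#[N+:2][CH-:4][C:5](C)=[C:7](C)[CH3:9]>>CCC/[CH:6]=[N:2]/[CH:4]=[C:5](/C)[C:7](C)=[CH2:9]`

The two reactions shown share their class: either one, taken from left to right as drawn, is a [1,6] shift of hydrogen from a methyl group, cis to the dipole on the far carbon of the vinyl group, to the nitrile carbon of a C-vinyl nitrile ylide, giving a 2-azatriene.

Both reactions share one chain of six heavy atoms: C6, N2, C4, C5, C7, C9. On the left-hand side of the cyano member and of the propyl member stands a nitrile ylide: N2 carries the formal positive charge and a triple bond to C6, C4 carries the formal negative charge and one hydrogen, and C5 and C7 are joined by a double bond. C9 is a methyl group on C7, and H9 is one of its three hydrogens. The right-hand side of each member is neutral, with a double bond between N2 and C6 and with C9 as a methylene end. The bond H9-C6 forms, and H9-C9 breaks. C9-C7 rises to a double bond, C5-C4 rises to a double bond, and C7-C5 drops to a single bond. C6 holds the one group that is changed: the cyano group in the cyano member, the propyl group in the propyl member. On either side that group stands directly on C6, an atom whose bonds change.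

Only the level changes; the reaction energies stay electronic and in the gas phase; the structures of reactants and products were optimised once, at B3LYP-D3(BJ)/def2-SVP, and both levels use them; either member's reaction energy is a difference between the reactant and the product, each at its lowest located minimum: right-hand side less left-hand side; lower means more negative or less positive, and a lower member is named only where the two differ by more than 1.0 kcal/mol.

At B3LYP-D3(BJ)/def2-SVP, -20.3 kcal/mol is computed as the reaction energy of the cyano member, -23.0 kcal/mol as that of the propyl member; the difference comes to 2.7 kcal/mol, and the lower value belongs to the propyl member.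

The cyano member has a reaction energy of -24.3 kcal/mol at ωB97M-V/def2-TZVP, the propyl member one of -27.2 kcal/mol: the propyl member is lower in reaction energy by 2.9 kcal/mol.

The difference, the propyl member's reaction energy less the cyano member's, is itself a reaction energy: that of a formal exchange, the propyl member's reaction run forwards and the cyano member's run backwards.

The step from B3LYP-D3(BJ)/def2-SVP to ωB97M-V/def2-TZVP changes the reaction energy of the cyano member by -4.0 kcal/mol and that of the propyl member by -4.2 kcal/mol; with its sign, the difference is -2.7 kcal/mol before and -2.9 kcal/mol after the change, 0.2 kcal/mol apart.

The count for this class covers 123 pairs built from 113 reactions: the median shift of a reaction energy is 3.7 kcal/mol in size, the median change of a difference 0.7 kcal/mol; eight in ten differences change by 1.2 kcal/mol or less; ranking is possible at B3LYP-D3(BJ)/def2-SVP for 88 pairs: at ωB97M-V/def2-TZVP the ranking comes out the same in 69, opposite in none, too close to call in 19; this pair is one of the pairs counted for the class.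

Given a further pair from this class, the difference at B3LYP-D3(BJ)/def2-SVP is kept as the estimate at ωB97M-V/def2-TZVP, with 1.2 kcal/mol either way covering eight cases out of ten; the lower member stays the lower in 69 of 88 pairs that can be ranked; one reaction energy alone shifts by 3.7 kcal/mol in the median, at least double the 0.7 kcal/mol of a difference; what is measured is the change of level, not the error of either level.

This pair: a change of 0.2 kcal/mol in the difference, within the 1.2 kcal/mol that covers eight pairs in ten; at B3LYP-D3(BJ)/def2-SVP as at ωB97M-V/def2-TZVP, the lower reaction energy belongs to the propyl member.

How often such an estimate holds was counted on some computed cases of the class; for further cases it may hold less often.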